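`C[c:2]1[n:3][n:4][n:5](-c2cccc(-c3ncco3)c2)[n:8]1`

Look at the ring as drawn, and start with what sits on it. The tetrazole is a five-membered ring of one carbon and four nitrogens. C2 carries a methyl group, N5 carries a phenyl ring, and that phenyl ring has an oxazole ring at its meta position. N3 and N4 carry nothing at all, and N8 stands between C2 and N5.

Here is the step: `C[c:2]1[n:3][n:4][n:5](-c2cccc(-c3ncco3)c2)[n:8]1>>C[C:2]#[N+:8][N-:5]c1cccc(-c2ncco2)c1.[N:3]#[N:4]`. The step drawn here, read from left to right, is a loss of dinitrogen from a 2,5-disubstituted tetrazole to a nitrile imine.

Which bonds must break? Two of them, C2-N3 and N5-N4, and so N3 and N4 leave as dinitrogen. What remains is a chain of C2, N8 and N5, with a triple bond drawn between C2 and N8, a formal positive charge on N8 and a formal negative charge on N5.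

The saddle point and the minima on both sides were optimised at B3LYP-D3(BJ)/def2-SVP in the gas phase, and every other level you meet today is a single point on those geometries. So two questions are open. How high is the barrier, and how far does its value differ from level to level?

Start at the geometry's own level. Here, barriers are counted from the minimum at the reactant end of the path; unless something else is named they are given in electronic energy, in the gas phase, at B3LYP-D3(BJ)/def2-SVP. The calculation arrives at a 38.5 kcal/mol barrier in electronic energy above the minimum at the reactant end of the path at B3LYP-D3(BJ)/def2-SVP in the gas phase, and the step has a reaction energy in electronic energy between the minima at the two ends of the path at B3LYP-D3(BJ)/def2-SVP in the gas phase that comes to 17.2 kcal/mol.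

What happens when you take the dispersion term away? You then have a 38.5 kcal/mol barrier in electronic energy above the minimum at the reactant end of the path at B3LYP/def2-SVP//B3LYP-D3(BJ)/def2-SVP in the gas phase, beside a reaction energy in electronic energy between the minima at the two ends of the path at B3LYP/def2-SVP//B3LYP-D3(BJ)/def2-SVP in the gas phase that comes to 16.7 kcal/mol. At B3LYP-D3(BJ)/def2-SVP, in electronic energy, the D3(BJ) dispersion term moves the barrier, counted from the minimum at the reactant end of the path, by 0.1 kcal/mol, which counts as about the same.

Now change the basis set. This single point yields a 35.1 kcal/mol barrier in electronic energy above the minimum at the reactant end of the path at B3LYP-D3(BJ)/def2-TZVP//B3LYP-D3(BJ)/def2-SVP in the gas phase, beside a reaction energy in electronic energy between the minima at the two ends of the path at B3LYP-D3(BJ)/def2-TZVP//B3LYP-D3(BJ)/def2-SVP in the gas phase that comes to 11.6 kcal/mol. Set against B3LYP-D3(BJ)/def2-SVP, B3LYP-D3(BJ)/def2-TZVP//B3LYP-D3(BJ)/def2-SVP lowers the barrier, counted from the minimum at the reactant end of the path, by 3.4 kcal/mol, both in electronic energy in the gas phase.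

Next, you turn to another functional with its own basis set. Here you find a 47.0 kcal/mol barrier in electronic energy above the minimum at the reactant end of the path at M06-2X/6-31G(d)//B3LYP-D3(BJ)/def2-SVP in the gas phase, beside a reaction energy in electronic energy between the minima at the two ends of the path at M06-2X/6-31G(d)//B3LYP-D3(BJ)/def2-SVP in the gas phase that comes to 21.4 kcal/mol. Set against B3LYP-D3(BJ)/def2-SVP, M06-2X/6-31G(d)//B3LYP-D3(BJ)/def2-SVP raises the barrier, counted from the minimum at the reactant end of the path, by 8.5 kcal/mol, both in electronic energy in the gas phase.

And the third functional? It comes with two basis sets, and you read a 46.9 kcal/mol barrier in electronic energy above the minimum at the reactant end of the path at PBE0-D3(BJ)/def2-SVP//B3LYP-D3(BJ)/def2-SVP in the gas phase, beside a reaction energy in electronic energy between the minima at the two ends of the path at PBE0-D3(BJ)/def2-SVP//B3LYP-D3(BJ)/def2-SVP in the gas phase that comes to 27.1 kcal/mol. Set against B3LYP-D3(BJ)/def2-SVP, PBE0-D3(BJ)/def2-SVP//B3LYP-D3(BJ)/def2-SVP raises the barrier, counted from the minimum at the reactant end of the path, by 8.3 kcal/mol, both in electronic energy in the gas phase.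

One basis set remains. The calculation now comes to a 44.6 kcal/mol barrier in electronic energy above the minimum at the reactant end of the path at PBE0-D3(BJ)/def2-TZVP//B3LYP-D3(BJ)/def2-SVP in the gas phase, beside a reaction energy in electronic energy between the minima at the two ends of the path at PBE0-D3(BJ)/def2-TZVP//B3LYP-D3(BJ)/def2-SVP in the gas phase that comes to 23.5 kcal/mol. Set against B3LYP-D3(BJ)/def2-SVP, PBE0-D3(BJ)/def2-TZVP//B3LYP-D3(BJ)/def2-SVP raises the barrier, counted from the minimum at the reactant end of the path, by 6.1 kcal/mol, both in electronic energy in the gas phase.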